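`O=[N+]([O-])c1cccc([N:9]=[N+:5]=[N-:4])c1.O=C[CH:7]=[CH2:1]`

Two bonds have to be made in this reaction, N9-C1 and N4-C7: `O=[N+]([O-])c1cccc([N:9]=[N+:5]=[N-:4])c1.O=C[CH:7]=[CH2:1]>>O=C[C@@H:7]1[N:4]=[N:5][N:9](c2cccc([N+](=O)[O-])c2)[CH2:1]1`. No atom leaves; every atom on the left stands in the drawn product. C1-C7 drops to a single bond, and N9-N5 drops to a single bond.

As drawn, from left to right, this step is a 1,3-dipolar cycloaddition of an azide to an alkene.

I read the left side. N9 is bonded to a benzene ring, and that ring carries a nitro group meta to N9. N9, N5 and N4 form a chain, with a formal plus charge on N5 and a formal minus charge on N4. In the alkene, C1 is the methylene end, and C7 carries the aldehyde group.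

Now the right side. N9 keeps its benzene ring and is bonded to C1 and N5. N4 is bonded to C7 and N5, and N4-N5 is drawn double there. C7 keeps its aldehyde group and is bonded to C1. The drawn product has a five-membered ring, and C7 is a stereocentre in it. I commit to that map of the atoms: N9 goes to C1 and N4 goes to C7, and N5 stays between N4 and N9. The aldehyde group on C7 stays drawn as it is, and so does the nitro group. The benzene ring takes no part in the drawn changes.

I want numbers now, so I fix what they mean. Unless something else is named, an energy here is an electronic energy at B3LYP-D3(BJ)/def2-SVP in the gas phase and a barrier is counted from the complex of the two partners. The bond orders are of Wiberg's kind, in the IAO basis.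

The atoms to watch are N9 and C1, and N4 and C7. At 2% of the stretch of the path in which the bonds change, the electronic energy at B3LYP-D3(BJ)/def2-SVP in the gas phase is 8.3 kcal/mol above the complex of the two partners, with N9-C1 at 2.48 Å (bond order 0.08), N4-C7 at 2.75 Å (0.04).

Where does the transition state lie? The transition state is reached at 45% of the stretch of the path in which the bonds change.

How high does it stand? The climb comes out as a 16.7 kcal/mol barrier at B3LYP-D3(BJ)/def2-SVP in the gas phase, in electronic energy, above the complex of the two partners. Beside it stands a 20.3 kcal/mol barrier at ωB97M-V/def2-TZVP//B3LYP-D3(BJ)/def2-SVP in the gas phase, in electronic energy, above the complex of the two partners. The path has a single stage.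

How far have the two forming bonds come at the transition state? At the transition state the two forming bonds stand, on average, at 35% of their change in bond order; under 40% counts as early and over 60% as late, so it is early; the per cent of the stretch measures something else, the place on the way.

I now read N9-C1 and N4-C7 again, past the transition state. At 96% of the stretch of the path in which the bonds change, the electronic energy at B3LYP-D3(BJ)/def2-SVP in the gas phase is 12.3 kcal/mol below the complex of the two partners, with N9-C1 at 1.52 Å (bond order 0.92), N4-C7 at 1.65 Å (0.87). The point at 96% of that stretch is not the path's end: its energy stands 8.2 kcal/mol above the minimum at the product end of the path. The step has a reaction energy of -20.5 kcal/mol at B3LYP-D3(BJ)/def2-SVP in the gas phase, in electronic energy, between the minima at the two ends of the path.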